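`CC(C)[C:9]#[N+:3][O-:7].C/[CH:4]=[CH:6]/C=O`

Two bonds have to be made here, C9-C4 and O7-C6, and nothing is cut loose as drawn. The partners are the nitrile oxide `CC(C)[C:9]#[N+:3][O-:7]` and the unsaturated aldehyde `C/[CH:4]=[CH:6]/C=O`. C9 is the carbon that carries the isopropyl group, N3 sits next to it, and O7 is the oxygen with the formal negative charge. On the other molecule, C4 is the alkene carbon with the methyl group and C6 is the one bonded to the aldehyde group. Once C9-C4 forms and O7-C6 forms, the chain C9, N3, O7 is tied at both ends to the old alkene, so a five-membered ring closes, and the product is `CC(C)[C:9]1=[N:3][O:7][C@@H:6](C=O)[C@@H:4]1C`. Inside that ring, C9-N3 drops to a double bond and C4-C6 drops to a single bond.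

The drawing leaves several things open. Do the two new bonds close side by side, or one after the other? Where on the path does the top of the hill lie? How high is it?

Two conventions are needed to follow the path. On energies: unless something else is named, an energy here is an electronic energy at B3LYP-D3(BJ)/def2-SVP in the gas phase, and a barrier is counted from the complex of the two partners. On bonding: bond orders are Wiberg bond orders in the IAO basis.

Start at the reactant end and look at the two gaps that have to close, carbon to carbon and oxygen to carbon. In the calculation, 4% into the stretch of the path in which the bonds change, the electronic energy at B3LYP-D3(BJ)/def2-SVP in the gas phase stands at 8.1 kcal/mol above the complex of the two partners; C9-C4 is 2.48 Å long (bond order 0.08), O7-C6 is 2.64 Å long (0.05).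

The next thing to find is the saddle point, where the reacting atoms form a ring of five atoms and the aldehyde carbonyl is s-cis to the reacting C4-C6 double bond. Computed along the path, the transition state lies at 33% of the stretch of the path in which the bonds change. What do the two gaps look like at that place? There, 33% into the stretch of the path in which the bonds change, the electronic energy at B3LYP-D3(BJ)/def2-SVP in the gas phase stands at 13.6 kcal/mol above the complex of the two partners; C9-C4 is 2.09 Å long (bond order 0.36), O7-C6 is 2.40 Å long (0.19). The climb itself is a barrier in electronic energy above the complex of the two partners at B3LYP-D3(BJ)/def2-SVP in the gas phase that comes to 13.6 kcal/mol. A second energy on the same geometry gives a barrier in electronic energy above the complex of the two partners at ωB97M-V/def2-TZVP//B3LYP-D3(BJ)/def2-SVP in the gas phase that comes to 16.9 kcal/mol.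

Now the question of sequence. The bond orders answer it: along the path O7-C6 lags behind C9-C4. To put places on this, C9-C4 reaches half of its change at 40% of the stretch of the path in which the bonds change, and O7-C6 reaches half of its change at 61% of that stretch.

What remains is the product end. The thing to look at there is the ring itself: how close each of the two new bonds stands to an ordinary single bond, and where the energy has gone relative to the starting complex. At the far side of the hill, 96% into the stretch of the path in which the bonds change, the electronic energy at B3LYP-D3(BJ)/def2-SVP in the gas phase stands at 21.9 kcal/mol below the complex of the two partners; C9-C4 is 1.54 Å long (bond order 0.95), O7-C6 is 1.62 Å long (0.82).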